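How close can somebody come to the barrier and the bond lengths of this step from the structures alone?

Let us begin with what the forecaster could see, and what not. It had the structures, the bonds that change, the level, the medium and the question, and it had no number of the calculation. The structures it had were these: `[cH:8]1[c:7]([O:5][C:11](C)([CH:6]=[CH2:9])C)c(c[cH:3][cH:1]1)NC(c1c(O)ccc2ccccc12)=O>>C[C:11](=[CH:6][CH2:9][C@H:8]1[CH:1]=[CH:3]C=C([C:7]1=[O:5])NC(=O)c1c(O)ccc2c1cccc2)C`.

As drawn, the step is a Claisen rearrangement of an allyl aryl ether.

Read the drawing slowly. In the reactant, O5 joins ring carbon C7 to C11, and C11 carries two methyl groups and the vinyl unit C6 and C9. One neighbour of C7 in the ring bears the amide nitrogen, and the other neighbour, C8, bears only hydrogen. C9-C8 forms and C11-O5 breaks. In the product, C8 carries the new side chain, C7 is a ring carbonyl carbon with O5 as its oxygen, C6-C9 has dropped to a single bond, and C6-C11 is drawn as a double bond. The ring keeps its six atoms.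

Now the forecaster's reasoning. It reasoned that giving up the benzene ring would keep the barrier up. The forecaster reasoned that the two methyl groups on C11 should bring the barrier noticeably below that of the parent allyl aryl ether. It argued that these methyl groups would weaken the carbon-oxygen bond and stabilize the partial positive character developing at C11. It thought the neighbouring amide group should have a small net effect on the barrier.

For the geometry, the forecaster pictured a dissociative transition state with bond breaking ahead of bond making. The forecaster reasoned that C11 as a tertiary center would tolerate separation from oxygen well. It expected the breaking C11-O5 bond to be long at the transition state. It expected C9-C8 to be longer than that because the terminal methylene carbon C9 would only begin to engage the ring.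

Now we can turn to the calculation.

Both geometries and energies were computed with OrbMol v2, a neural network potential.

The measure is gas-phase electronic energy, from the minimum on the reactant side.

The calculation gives a 32.7 kcal/mol barrier. A single initial conformer stands behind the barrier.

The blind guess of 29.0 kcal/mol for the barrier turned out 3.7 kcal/mol too low.

The energy balance of the whole step is a 6.5 kcal/mol reaction energy from the first minimum to the last.

Next, the bonds. GFN2-xTB yielded the bond orders, of Wiberg's kind.

Inside the ring, the computed structure shows a C7-C8 bond order of 1.21 in the transition state, a C8-C1 bond order of 1.28 and a C1-C3 bond order of 1.56. Around the oxygen and the vinyl unit, it has an O5-C7 bond order of 1.43, a C6-C11 bond order of 1.40 and a C9-C6 bond order of 1.50.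

Now take the bond that breaks, with C11-O5 measuring 1.46 Å at the path's reactant end and C11-O5 at 2.14 Å in the transition state.

The forecast of 2.30 Å for C11-O5 was 0.16 Å too long.

Its strength in the same picture is a C11-O5 bond order of 0.26.

The bond that forms shows a C9-C8 bond order of 0.31. Its geometry gives C9-C8 of length 1.57 Å at the product end of the path and C9-C8 at 2.20 Å at the saddle.

The guess of 2.40 Å for C9-C8 proved 0.20 Å too long. The potential was fitted to ωB97M-V with def2-TZVPD. One shift fitted to DFT on related steps lowered the energy of the saddle point by three tenths of a kcal/mol.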